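`CC(=O)/[CH:3]=[CH:4]/[CH:9]=[CH:5]/C.C[N:1]=[O:6]>>CC(=O)[C@H:3]1[CH:4]=[CH:9][C@@H:5](C)[O:6][N:1]1C`

`C/[CH:5]=[CH:9]/[CH:4]=[CH:3]/C=O.C[N:1]=[O:6]>>C[C@H:5]1[CH:9]=[CH:4][C@@H:3](C=O)[N:1](C)[O:6]1`

Taken from left to right as drawn, the one reaction is a hetero-Diels-Alder reaction of a diene with a heterodienophile and so is the other.

The single change between the two structures is the carbonyl group on C3: an acetyl group in the acetyl member, a formyl group in the formyl member. On the left-hand side of each reaction stand two molecules. The diene has its double bonds at C3-C4 and C9-C5, with the changed group on C3 at one end of the chain and a methyl group on C5 at the other. The heterodienophile has a double bond at N1-O6 and a methyl group on N1. On the right-hand side stands one molecule, with a six-membered ring of the atoms N1, C3, C4, C9, C5 and O6. The bond changes are identical in both members. Two new bonds, C3-N1 and C5-O6, join the two molecules of the left-hand side. C4-C9 rises to a double bond. C3-C4 drops to a single bond, C9-C5 drops to a single bond and N1-O6 drops to a single bond. On both sides of each reaction, the carbonyl carbon of the changed group is bonded directly to C3, an atom whose bonds change. That carbonyl carbon carries a methyl group in the acetyl member and a hydrogen atom in the formyl member, two bonds away from C3.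

Both reaction energies are defined alike: the difference between the separate, relaxed molecules of the two sides, with the left-hand side subtracted; the level B3LYP-D3(BJ)/def2-SVP and electronic energy are common to the four reaction energies; a difference of 1.0 kcal/mol or less is too close to call; above that, the lower reaction energy is the more negative or less positive one; the four numbers rest on the structures optimised in the gas phase. In the gas phase the acetyl member shows a reaction energy of -30.1 kcal/mol, the formyl member one of -28.6 kcal/mol; the two differ by 1.5 kcal/mol, with the acetyl member the lower. For the reaction energy in a conductor-like polarizable continuum model of acetonitrile the calculation returns -27.5 kcal/mol for the acetyl member and -24.9 kcal/mol for the formyl member; the acetyl member's reaction energy is the lower of the two, by 2.6 kcal/mol. Subtracting the acetyl member's reaction energy from the formyl member's gives the energy of a formal exchange: the formyl member's reaction forwards, the acetyl member's backwards. From the gas phase to the conductor-like model of acetonitrile, +2.6 kcal/mol is the shift of the acetyl member's reaction energy and +3.7 kcal/mol that of the formyl member's; the difference was +1.5 kcal/mol and becomes +2.6 kcal/mol: a change of 1.1 kcal/mol. For this class the count runs over 479 pairs, which draw on 470 reactions: by size, reaction energies shift by 2.1 kcal/mol in the median and differences change by 0.6 kcal/mol; eight in ten differences change by no more than 1.3 kcal/mol; a lower member can be named in the gas phase in 337 pairs: in the conductor-like model of acetonitrile the same member is lower in 318, the other in 1, and the call is too close in 18; that count includes this pair. On a further pair from this class, estimate the difference in the conductor-like model of acetonitrile by the one in the gas phase; eight times out of ten the two lie within 1.3 kcal/mol; in 318 of the 337 ranked pairs the lower member stays the same; one reaction energy alone shifts by 2.1 kcal/mol in the median, at least double the 0.6 kcal/mol of a difference; the accuracy of the continuum model is not what these counts test. Held against that rule, this pair's difference changes by 1.1 kcal/mol, within the rule's 1.3 kcal/mol; the ranking is the same both times: the acetyl member lies lower in the gas phase and in the conductor-like model of acetonitrile.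

How often such an estimate holds was counted on some computed cases of the class; for further cases it may hold less often.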